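Student: When people quote "the barrier" of this step, which number do they mean?

Tutor: Let us begin with the drawing: `Cl[C:5]1=[CH:3]C[CH:6]=[CH:7]1.COc1ccccc1[CH:2]=[O:1]>>COc1ccccc1[C@@H:2]1[C@H:6]2C[C@H:3]([C:5](Cl)=[CH:7]2)[O:1]1`. Chlorine sits on C5, and C5 is bonded to C3, one end of the diene in the five-membered ring. The other end, C6, carries only hydrogen, and a methylene group links it to C3. On the other molecule, C2 is the aldehyde carbon and O1 its oxygen. C2 also carries a benzene ring with a methoxy group on the neighbouring ring carbon. Two bonds form, C6-C2 and C3-O1. C7-C5 rises to a double bond, while C6-C7, C5-C3 and C2-O1 each drop to a single bond. The step drawn here, read from left to right, is a hetero-Diels-Alder reaction of a diene with a heterodienophile. At the transition state the reacting atoms form a ring of six atoms, and the arrangement is endo.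

How high does that saddle point stand above the two molecules? And what happens to the answer when the kind of energy changes? One saddle point can be quoted as several numbers, each correct once its kind of energy is named.

We need a starting setting. The setting, unless another is named: electronic energy, ωB97M-V/def2-TZVP//B3LYP-D3(BJ)/def2-SVP, the gas phase, with a barrier measured from the separated molecules. The calculation gives the step a 20.2 kcal/mol barrier in electronic energy above the separated molecules at ωB97M-V/def2-TZVP//B3LYP-D3(BJ)/def2-SVP in the gas phase. With zero-point vibration included, the same saddle point carries a 22.0 kcal/mol barrier in electronic energy with zero-point energy above the separated molecules at ωB97M-V/def2-TZVP//B3LYP-D3(BJ)/def2-SVP in the gas phase. Enthalpy is the next kind, and here the step shows a 21.3 kcal/mol barrier in enthalpy above the separated molecules at ωB97M-V/def2-TZVP//B3LYP-D3(BJ)/def2-SVP in the gas phase. Free energy comes next, in its harmonic form, with a 35.4 kcal/mol barrier in free energy (harmonic, 1 atm) above the separated molecules at ωB97M-V/def2-TZVP//B3LYP-D3(BJ)/def2-SVP in the gas phase.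

Now the soft vibrations. The treatment of low modes after Grimme places each vibration's entropy between that of a harmonic oscillator and that of a free rotor, closer to the rotor the softer the vibration, and leaves zero-point energy and enthalpy harmonic. Applied to this step, that treatment yields a 36.4 kcal/mol barrier in free energy (low modes after Grimme, 1 atm) above the separated molecules at ωB97M-V/def2-TZVP//B3LYP-D3(BJ)/def2-SVP in the gas phase.

The standard state is the last stop on our way. Moved from a pressure to a concentration, the harmonic treatment yields a 33.5 kcal/mol barrier in free energy (harmonic, 1 M) above the separated molecules at ωB97M-V/def2-TZVP//B3LYP-D3(BJ)/def2-SVP in the gas phase. The treatment of low modes at that same standard state yields a 34.5 kcal/mol barrier in free energy (low modes after Grimme, 1 M) above the separated molecules at ωB97M-V/def2-TZVP//B3LYP-D3(BJ)/def2-SVP in the gas phase.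

Where does the step lead? The calculation finds a 2.2 kcal/mol reaction energy in electronic energy between the minima at the two ends of the path at B3LYP-D3(BJ)/def2-SVP in the gas phase. The step also has a -3.9 kcal/mol reaction energy in electronic energy between the minima at the two ends of the path at ωB97M-V/def2-TZVP//B3LYP-D3(BJ)/def2-SVP in the gas phase.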